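Look at the drawing with me: `Cl[C:5]#[N+:6][O-:4].C[C:7](C)=[N:9]C(F)(F)F>>C[C:7]1(C)[O:4][N:6]=[C:5](Cl)[N:9]1C(F)(F)F`. What sits on the reacting atoms? In the left-hand molecule, C5 carries a chlorine and a triple bond to N6, N6 carries the formal positive charge, and O4, bonded to N6, carries the formal negative one. In the other molecule, C7 bears two methyl groups and a double bond to N9, and N9 bears the trifluoromethyl group. Now read across to the right-hand side. C5 keeps its chlorine, C7 keeps both methyl groups, and N9 keeps the trifluoromethyl group. Which bonds are new? C5-N9 forms and O4-C7 forms in the same step, N9-C7 drops to a single bond, and C5-N6 drops to a double bond. The drawn product holds a ring of five atoms. As drawn, from left to right, this step is a 1,3-dipolar cycloaddition of a nitrile oxide to an imine.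

So what is open? How high does the saddle point of this step stand? Above what do you count it? And does the number stay put when you change the level of theory? Each of these questions needs a convention before it gets a number. Throughout, energies are given in electronic energy at ωB97M-V/def2-TZVP//B3LYP-D3(BJ)/def2-SVP in the gas phase, unless something else is named, and a barrier is counted from the separated molecules.

How high, then? This step has a 7.6 kcal/mol barrier in electronic energy above the separated molecules at ωB97M-V/def2-TZVP//B3LYP-D3(BJ)/def2-SVP in the gas phase.

What else can you count from? The two molecules also form a complex at the reactant end of the path, a minimum of its own. Put your zero there, and the same saddle point has a 14.5 kcal/mol barrier in electronic energy above the complex of the two partners at ωB97M-V/def2-TZVP//B3LYP-D3(BJ)/def2-SVP in the gas phase. How far apart do the two zeros lie? Counted from the complex of the two partners the barrier in electronic energy at B3LYP-D3(BJ)/def2-SVP in the gas phase is 8.7 kcal/mol higher than counted from the separated molecules. Keep basis-set superposition in mind: with a double-zeta basis, partners that sit close use each other's basis functions, so the complex and the saddle point both come out a few kcal/mol too low relative to the separated molecules.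

Now go back to the separated molecules and change one thing only. The geometries stay as they are, and the energy is worked out again on top of them. What does each level give? On the geometries optimised at B3LYP-D3(BJ)/def2-SVP, the saddle point's and those of the minima on both sides, the barrier in electronic energy above the separated molecules in the gas phase comes to 3.3 kcal/mol at B3LYP-D3(BJ)/def2-SVP, 8.8 kcal/mol at B3LYP/6-31G(d), 10.9 kcal/mol at M06-2X/def2-TZVP, 8.4 kcal/mol at ωB97X-D/6-311+G(d,p) and 7.6 kcal/mol at ωB97M-V/def2-TZVP.

Take the levels in turn, each against the one that made the geometries. Set against B3LYP-D3(BJ)/def2-SVP, B3LYP/6-31G(d)//B3LYP-D3(BJ)/def2-SVP raises the barrier, counted from the separated molecules, by 5.5 kcal/mol, both in electronic energy in the gas phase. Next, set against B3LYP-D3(BJ)/def2-SVP, M06-2X/def2-TZVP//B3LYP-D3(BJ)/def2-SVP raises the barrier, counted from the separated molecules, by 7.6 kcal/mol, both in electronic energy in the gas phase. Then, set against B3LYP-D3(BJ)/def2-SVP, ωB97X-D/6-311+G(d,p)//B3LYP-D3(BJ)/def2-SVP raises the barrier, counted from the separated molecules, by 5.1 kcal/mol, both in electronic energy in the gas phase.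

Where does the step lead? It has a reaction energy of -44.5 kcal/mol in electronic energy between the minima at the two ends of the path at ωB97M-V/def2-TZVP//B3LYP-D3(BJ)/def2-SVP in the gas phase. The same path shows a reaction energy of -37.7 kcal/mol in electronic energy between the minima at the two ends of the path at B3LYP-D3(BJ)/def2-SVP in the gas phase.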